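Look at what sits on the reacting atoms in this drawing: `[nH]1c(=O)n(ccc1=O)[C@@H:4]1[C@H:3]([C@@H]([C@H](O1)[C@@H](O[C@H]1OC(C(Nc2ccccc2)=O)=C[C@H](O)[C@@H]1O)C(=O)N)OC)[O:2][C:1](C)=[O:7]>>C1=C(C(Nc2ccccc2)=O)O[C@H](O[C@H]([C@@H]2[C@@H](OC)[CH:3]=[C:4](n3c(=O)[nH]c(=O)cc3)O2)C(N)=O)[C@H]([C@H]1O)O.[OH:7][C:1](C)=[O:2]`. C3 carries the acetate through O2, and O7 is that acetate's carbonyl oxygen. C4, the ring neighbour of C3, carries H4, the ring oxygen and a uracil nitrogen. The other neighbour of C3 is the carbon with the methoxy group.

The reaction is a loss of acetic acid from an acetate.

Which bonds have to change? O7-H4 forms, and C3-O2 and C4-H4 break. In the product, C3-C4 is a double bond, C1-O7 has dropped to a single bond, and O2-C1 is the carbonyl of acetic acid. GFN2-xTB provided the bond orders, of Wiberg's kind.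

What would you expect from the structures? One would expect C3-O2 to stretch ahead of the hydrogen transfer, with partial positive charge on C3. The forecaster argued that both neighbours of C3 disfavor that charge and should push the barrier up. It reasoned that the oxygen and nitrogen on C4 should make H4 more acidic. The forecaster thought that donation from the ring oxygen should stabilize the developing double bond. The forecaster judged that these effects should roughly cancel. The forecaster expected the electronic barrier to lie near that of simple secondary acetates or slightly above. The forecaster expected O7-H4 to be nearly formed at the saddle point but long, and it expected C3-O2 to be stretched.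

Where do the two breaking bonds stand in the reactant? There you find C3-O2 at 1.44 Å at the reactant end of the path, beside C4-H4 at 1.09 Å at the path's reactant end.

Now the saddle point: how long are the three bonds there? The optimised structure shows an O7-H4 separation of 1.23 Å and C3-O2 at 1.97 Å and C4-H4 at 1.39 Å at the saddle. For the new bond to hydrogen, the forecast of 1.25 Å for O7-H4 proved 0.02 Å too long. The guess of 2.20 Å for C3-O2 was 0.23 Å too long.

And the bond orders? You read O7-H4 with a bond order of 0.46, C3-O2 with a bond order of 0.31 and C4-H4 with a bond order of 0.37. Within the acetate, the calculation shows C1-O7 with a bond order of 1.35, beside O2-C1 with a bond order of 1.51. In the ring you find C3-C4 with a bond order of 1.35.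

How high is the climb? Here the measure is gas-phase electronic energy, from the path's first minimum. A neural network potential named OrbMol v2 produced both geometries and energies. The potential imitates ωB97M-V with def2-TZVPD. The electronic energies were corrected by a small network taught on similar steps at the potential's target DFT level. The step needs a barrier that comes to 51.9 kcal/mol. The blind forecast of 47.0 kcal/mol for the barrier ended up 4.9 kcal/mol too low. The path was traced from one initial conformer.

And the products? The step comes with a reaction energy of 7.0 kcal/mol between the minima at either end, with the products together as one complex. Zero-point energy is left out of the electronic energies, while a hydrogen moves in this step.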